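The reactant `C=[C:9]1[NH:7]C[C:1](N)=[C:8]1C` is a five-membered ring that holds one nitrogen, N7. On one side N7 is bonded to C9, a ring carbon that carries an exocyclic methylene group. Next to C9 stands C8, which bears a methyl group and is drawn with a double bond to C1. C1 carries an amino group and is linked through a ring methylene group back to N7.

What has to happen on the way to `C=[C:9]=[C:8](C)[C@@:1]1(N)C[NH:7]1`? N7-C9 breaks and N7-C1 forms. N7 thus moves from one end of the chain C9, C8, C1 to the other end. The product is drawn with a three-membered ring of N7, C1 and the methylene carbon, and with an allene on the side chain. C1-C8 drops to a single bond, and C9-C8 rises to a double bond. At the transition state the reacting atoms N7, C9, C8 and C1 form a ring of four atoms.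

What would one expect from the structures alone? The forecaster reasoned that both the small ring and the allene are costly next to the conjugated reactant. It reasoned that the transition state should therefore look like the product and lie late. The forecaster thought that N7-C9 would stretch first because the allyl-type fragment could take up the released electrons. Closure onto C1 was expected to wait until C1 had pyramidalized and swung toward N7. The forecaster pictured a cleavage essentially complete at the saddle point, and it expected the ring to snap shut afterward, in two stages. The forecaster concluded that the barrier should be large.

Two conventions come before the numbers. For the energies, barriers are counted from the minimum at the reactant end of the path; unless something else is named they are given in electronic energy, in the gas phase, at B3LYP-D3(BJ)/def2-SVP. For the electronic quantities, charges are IAO charges and bond orders are Wiberg bond orders in the IAO basis.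

Where do the two bonds to N7 stand at the start of the stretch? In the calculation, at 1% of the stretch of the path in which the bonds change the electronic energy at B3LYP-D3(BJ)/def2-SVP in the gas phase is 25.3 kcal/mol above the minimum at the reactant end of the path, with N7-C1 at 2.29 Å (bond order 0.02), N7-C9 at 1.50 Å (1.00).

Where is the top of the path? The calculation places it as follows: the transition state lies at 56% of the stretch of the path in which the bonds change. On its position, the blind forecast that the transition state would be late does not hold: judged by how far the bond changes have come, the transition state is central.

How high is it? The climb to the saddle point is a barrier in electronic energy above the minimum at the reactant end of the path at B3LYP-D3(BJ)/def2-SVP in the gas phase that comes to 86.0 kcal/mol. With the energy taken at the second level on the same geometry, the result is a barrier in electronic energy above the minimum at the reactant end of the path at ωB97M-V/def2-TZVP//B3LYP-D3(BJ)/def2-SVP in the gas phase that comes to 89.0 kcal/mol. The blind forecast of 44.0 kcal/mol for the barrier in electronic energy above the minimum at the reactant end of the path at B3LYP-D3(BJ)/def2-SVP in the gas phase lies 42.0 kcal/mol under the calculated value.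

Do the two bonds to N7 change one after the other? Computed along the path, N7-C9 is half changed at 40% of the stretch of the path in which the bonds change, and N7-C1 is half changed at 66% of that stretch. Concerning the sequence, the blind forecast that N7-C9 would change before N7-C1 along the path holds: along the path N7-C1 lags behind N7-C9.

What do N7 and C1 look like beyond the saddle point? There, at 76% of the stretch of the path in which the bonds change the electronic energy at B3LYP-D3(BJ)/def2-SVP in the gas phase is 80.0 kcal/mol above the minimum at the reactant end of the path, with N7-C1 at 1.98 Å (bond order 0.58), N7-C9 at 2.57 Å (0.08).

Is there a break in the course of the path? As to its shape, the blind forecast that the path would run in two stages does not hold: the path runs in one stage.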